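`C[C@:3](c1ccco1)([CH2:5][CH:1]=[CH2:6])[CH:7]=[CH2:8]>>C/[C:3](c1ccco1)=[CH:7]/[CH2:8][CH2:6][CH:1]=[CH2:5]`

`CCC(=O)[C@:3](C)([CH2:5][CH:1]=[CH2:6])[CH:7]=[CH2:8]>>CCC(=O)/[C:3](C)=[CH:7]\[CH2:8][CH2:6][CH:1]=[CH2:5]`

The pair shown is made of two reactions of a single class: from left to right as drawn, a Cope rearrangement each time.

The same six labelled carbons carry the change in both the 2-furyl member and the propanoyl member, and a methyl group stands on C3 in each. On the left-hand side, C3 is a saturated carbon that bears C5 and C7; C5 is joined to C1 and C1 to the terminal C6, and C7 is joined to the terminal C8. On the right-hand side, the six carbons form an open chain that runs C5, C1, C6, C8, C7, C3, with C5 and C3 at its ends. In both members, C6-C8 is a new bond and C5-C3 is lost. C1-C5 rises to a double bond, C3-C7 rises to a double bond, C6-C1 drops to a single bond and C7-C8 drops to a single bond. The one group that is changed stands on C3, an atom whose bonds change. In the 2-furyl member it is a five-membered ring containing one oxygen atom, bound to C3 through a ring carbon next to that oxygen; in the propanoyl member it is a carbonyl group, bound to C3 through its carbon and bearing an ethyl group. On the left-hand side the group shares saturated C3 with the methyl group; on the right-hand side it sits on C3 at one end of the new double bond C3-C7.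

At neither level is a structure relaxed again: reactants and products stand as optimised at B3LYP-D3(BJ)/def2-SVP; which member has the lower, that is the more negative, reaction energy is said only for differences above 1.0 kcal/mol; either member's reaction energy is a difference between the reactant and the product, each at its lowest located minimum: right-hand side less left-hand side; gas phase and electronic energy are common to the four reaction energies. Taken at B3LYP-D3(BJ)/def2-SVP, the reaction energy is -7.6 kcal/mol in the 2-furyl member's case and -4.6 kcal/mol in the propanoyl member's; the 2-furyl member's reaction energy is the lower of the two, by 3.0 kcal/mol. The reaction energies at ωB97M-V/def2-TZVP are -3.3 kcal/mol (the 2-furyl member) and -1.7 kcal/mol (the propanoyl member); the two differ by 1.6 kcal/mol, with the 2-furyl member the lower. On paper, the propanoyl member's reaction forwards and the 2-furyl member's backwards add up to an exchange, whose energy is the propanoyl member's reaction energy less the 2-furyl member's. As the level changes, the 2-furyl member's reaction energy shifts by +4.3 kcal/mol, the propanoyl member's by +2.9 kcal/mol: the difference goes from +3.0 kcal/mol to +1.6 kcal/mol, a change of 1.4 kcal/mol. For 249 pairs from 192 reactions of the class, the median sizes are 1.7 kcal/mol for the shift of a reaction energy and 0.7 kcal/mol for the change of a difference; in eight pairs out of ten the change stays at 1.3 kcal/mol or less; 184 pairs can be ranked at B3LYP-D3(BJ)/def2-SVP, and at ωB97M-V/def2-TZVP the ranking is unchanged in 155, reversed in none and lost, as too close, in 29; this pair was itself counted. Looking ahead to the next pair of this class, the difference at B3LYP-D3(BJ)/def2-SVP is kept as the estimate at ωB97M-V/def2-TZVP, with 1.3 kcal/mol either way covering eight cases out of ten; of the 184 ranked pairs the ranking survives in 155; the 0.7 kcal/mol of a difference compares with 1.7 kcal/mol for a reaction energy on its own: at least double; whether either level is right in itself, these counts do not say. For this pair the rule is off by 1.4 kcal/mol, a miss outside the 1.3 kcal/mol that covers eight pairs in ten; and the 2-furyl member keeps the lower reaction energy from B3LYP-D3(BJ)/def2-SVP to ωB97M-V/def2-TZVP.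

How often such an estimate holds was counted on some computed cases of the class; for further cases it may hold less often.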